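The bonds to be made and broken can be read from the labelled reaction: `Brc1ccc([C@@H:9]2[CH2:5][C@H:10]3[CH:7]=[CH:2][C@@H:11]2[CH:3]=[CH:4]3)cc1>>Brc1ccc([CH:9]=[CH2:5])cc1.[cH:10]1[cH:7][cH:2][cH:11][cH:3][cH:4]1`. The step drawn here, read from left to right, is a retro-Diels-Alder loss of an alkene from a bicyclooctadiene to an arene. Two bonds break, C10-C5 and C11-C9, and each joins a bridgehead carbon to the saturated two-carbon bridge of the reactant, `Brc1ccc([C@@H:9]2[CH2:5][C@H:10]3[CH:7]=[CH:2][C@@H:11]2[CH:3]=[CH:4]3)cc1`. No bond forms between atoms that were apart on the left-hand side. Within that saturated bridge, C9-C5 rises to a double bond, and the bridge leaves as the alkene `[CH2:5]=[CH:9]c1ccc(Br)cc1`, para-bromostyrene. C5 is its methylene end, carrying two hydrogens, and C9 carries one hydrogen and the phenyl ring, which has bromine para to C9. The two other bridges of the reactant, C7-C2 and C3-C4, are each drawn as a carbon-carbon double bond. With the bridgeheads C10 and C11, each bearing one hydrogen, their four atoms make up the six-membered ring that ends as `[cH:10]1[cH:7][cH:2][cH:11][cH:3][cH:4]1`, benzene, the second molecule of the product side. In the benzene ring all six carbon-carbon bonds are drawn alike, so C10-C7, C10-C4, C2-C11 and C11-C3, single in the reactant, gain double-bond character, and the double bonds C7-C2 and C3-C4 give up part of theirs. The reactant has three stereocentres, C9, C10 and C11, drawn with defined configuration; the two products have none. The class is one in which one molecule becomes two; both reaction energies are taken between the separate, relaxed molecules of the two sides, the reactant side's energy being taken off the product side's; the level is B3LYP-D3(BJ)/def2-SVP in the gas phase, for geometries and harmonic frequencies too. In electronic energy the reaction energy is -8.7 kcal/mol, with zero-point energy -12.2 kcal/mol: this step's correction comes to -3.5 kcal/mol. Zero-point energy is what vibrations hold even at absolute zero; one molecule ends as two, so some vibrations have turned into free motion, and the product side holds less zero-point energy. Over 8,144 computed steps of every class in which one molecule becomes two (up to 24 non-hydrogen atoms), -3.8 kcal/mol is the median correction, and from -5.0 kcal/mol to -2.4 kcal/mol lie four in five; without a class to go by, the estimate is the electronic reaction energy less 3.8 kcal/mol, give or take 1.4 kcal/mol. Narrowed to this class (149 counted steps) the median correction is -4.4 kcal/mol and four in five fall between -4.9 kcal/mol and -3.6 kcal/mol; this step's own correction lies over that range. The class's rule gives a further step's reaction energy with zero-point energy as its electronic reaction energy less 4.4 kcal/mol, give or take 0.8 kcal/mol, as far as that range reaches from the median; a margin here is on the correction alone, not on the reaction energy's own accuracy. Here the rule by the count of molecules yields -12.5 kcal/mol and the calculation -12.2 kcal/mol: a gap of 0.3 kcal/mol, inside that rule's margin of 1.4 kcal/mol. The class's rule on this step: -8.7 kcal/mol less 4.4 kcal/mol gives -13.1 kcal/mol, 0.9 kcal/mol from the computed -12.2 kcal/mol, outside the class's margin of 0.8 kcal/mol; on this step the rule by the count of molecules is the closer of the two.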